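The methoxy member: `CO/[CH:6]=[CH:3]/[CH:4]=[CH2:1].C[C:5](c1ccco1)=[S:9]>>CO[C@@H:6]1[CH:3]=[CH:4][CH2:1][S:9][C@:5]1(C)c1ccco1`

The acetoxy member: `CC(=O)O/[CH:6]=[CH:3]/[CH:4]=[CH2:1].C[C:5](c1ccco1)=[S:9]>>CC(=O)O[C@@H:6]1[CH:3]=[CH:4][CH2:1][S:9][C@:5]1(C)c1ccco1`

The pair shown is made of two reactions of a single class: each time, from left to right as drawn, a hetero-Diels-Alder reaction of a diene with a thiocarbonyl compound.

The single change between the two: a methoxy group on C6 in the methoxy member, an acetoxy group on C6 in the acetoxy member. Left-hand side, each time, two molecules. One is a four-carbon chain, running C6, C3, C4, C1, with double bonds at C6-C3 and C4-C1; C1 is a bare methylene end. The other is the thiocarbonyl compound, the same in both members: C5 carries a methyl group and a furan ring and is double-bonded to S9. Right-hand side, each time, one molecule: a six-membered ring of C6, C3, C4, C1, S9 and C5.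

Two bonds are new: C6-C5 forms and C1-S9 forms. C6-C3 drops to a single bond, C4-C1 drops to a single bond and C5-S9 drops to a single bond, while C3-C4 rises to a double bond. Every pair of atoms joined on the left is still joined on the right.

Now the varied group. Its oxygen is bonded to C6 on both sides, so the group sits directly on an atom whose bonds change. On the left C6 is the end of the chain; on the right it is a ring carbon, next to C5. That oxygen bears a methyl group in the methoxy member and an acetyl group in the acetoxy member.

Lower means further towards the negative; at 1.0 kcal/mol or less apart, two reaction energies are too close to call; at neither level is a structure relaxed again: reactants and products stand as optimised at B3LYP-D3(BJ)/def2-SVP; what is compared throughout is the electronic reaction energy in the gas phase; one definition serves both members: right-hand side less left-hand side, taken between the separate, relaxed molecules of the two sides.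

Taken at B3LYP-D3(BJ)/def2-SVP, the reaction energy is -24.5 kcal/mol in the methoxy member's case and -29.9 kcal/mol in the acetoxy member's; the two differ by 5.4 kcal/mol, with the acetoxy member the lower.

At B3LYP-D3(BJ)/def2-TZVP the methoxy member shows a reaction energy of -18.9 kcal/mol, the acetoxy member one of -24.1 kcal/mol, so that the acetoxy member lies 5.2 kcal/mol lower.

The difference, the acetoxy member's reaction energy less the methoxy member's, is what a formal exchange would cost or give: the acetoxy member's reaction forwards together with the methoxy member's backwards.

From B3LYP-D3(BJ)/def2-SVP to B3LYP-D3(BJ)/def2-TZVP, +5.6 kcal/mol is the shift of the methoxy member's reaction energy and +5.8 kcal/mol that of the acetoxy member's; the difference was -5.4 kcal/mol and becomes -5.2 kcal/mol: a change of 0.2 kcal/mol.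

Within the class (32 counted pairs from 54 reactions), a reaction energy shifts by 5.3 kcal/mol in the median, a difference by 0.2 kcal/mol (sizes only); eight in ten differences change by 0.5 kcal/mol at most; a lower member can be named at B3LYP-D3(BJ)/def2-SVP in 26 pairs: at B3LYP-D3(BJ)/def2-TZVP the same member is lower in 25, the other in none, and the call is too close in 1; the pairs counted for the class include this pair.

In the case of one more pair from this class, the difference at B3LYP-D3(BJ)/def2-SVP is kept as the estimate at B3LYP-D3(BJ)/def2-TZVP, with 0.5 kcal/mol either way covering eight cases out of ten; in 25 of the 26 ranked pairs the lower member stays the same; one reaction energy alone shifts by 5.3 kcal/mol in the median, at least double the 0.2 kcal/mol of a difference; the counts compare one setting with the other and give no verdict on either level.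

This pair's own difference changes by 0.2 kcal/mol between the two settings, within the rule's 0.5 kcal/mol; the ranking is the same both times: the acetoxy member lies lower at B3LYP-D3(BJ)/def2-SVP and at B3LYP-D3(BJ)/def2-TZVP.

How often such an estimate holds was counted on some computed cases of the class; for further cases it may hold less often.

On the same geometries the more reliable ωB97M-V/def2-TZVP gives reaction energies of -30.6 kcal/mol for the methoxy member and -35.7 kcal/mol for the acetoxy member.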